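`C[C:8](F)=[C:1]=O.CC(C)[CH:3]=[O:7]>>CC(C)[C@@H:3]1[C@:8](C)(F)[C:1](=O)[O:7]1`

`C[C:8](Cl)=[C:1]=O.CC(C)[CH:3]=[O:7]>>CC(C)[C@H:3]1[C@@:8](C)(Cl)[C:1](=O)[O:7]1`

The pair shown is made of two reactions of a single class: each time, from left to right as drawn, a [2+2] cycloaddition of a ketene with a carbonyl compound to a beta-lactone.

The single change between the two reactions is the halogen on C8: fluorine in the fluoro member, chlorine in the chloro member. The left-hand side of each member holds two separate molecules. One is a ketene, with C8 doubly bonded to C1 and C1 doubly bonded to an oxygen. The other is a carbonyl compound, with an isopropyl group on C3 and a double bond between C3 and O7. The right-hand side of each member holds one molecule, a beta-lactone with a four-membered ring. Its ring atoms are C1, C8, C3 and O7. In both members, the right-hand side has two new bonds: C8-C3 forms, and C1-O7 forms. In the same drawing, C8-C1 drops to a single bond, and C3-O7 drops to a single bond. The halogen sits directly on C8, an atom whose bonds change, on both sides. On the left-hand side, C8 is the ketene carbon bearing the halogen and a methyl group, in a different molecule from C3 and O7. On the right-hand side, C8 is a ring atom bearing those two groups, bonded to C1 and C3, and the halogen is next to both of these atoms.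

Which member has the lower, that is the more negative, reaction energy is said only for differences above 1.0 kcal/mol; structures are not part of the comparison: reactants and products are those optimised at B3LYP-D3(BJ)/def2-SVP for both levels; both reaction energies are defined alike: the difference between the separate, relaxed molecules of the two sides, with the left-hand side subtracted; the four reaction energies are electronic energies, computed for the gas phase.

The fluoro member's reaction energy at B3LYP-D3(BJ)/def2-SVP amounts to -46.7 kcal/mol, the chloro member's to -39.9 kcal/mol: a difference of 6.8 kcal/mol, and the fluoro member lies lower.

At B3LYP-D3(BJ)/def2-TZVP the fluoro member shows a reaction energy of -40.1 kcal/mol, the chloro member one of -33.0 kcal/mol: a difference of 7.1 kcal/mol, and the fluoro member lies lower.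

On paper, the chloro member's reaction forwards and the fluoro member's backwards add up to an exchange, whose energy is the chloro member's reaction energy less the fluoro member's.

Putting B3LYP-D3(BJ)/def2-TZVP in place of B3LYP-D3(BJ)/def2-SVP shifts the fluoro member's reaction energy by +6.6 kcal/mol and the chloro member's by +6.9 kcal/mol; with its sign, the difference is +6.8 kcal/mol before and +7.1 kcal/mol after the change, 0.3 kcal/mol apart.

Within the class (461 counted pairs from 357 reactions), 0.4 kcal/mol is the median size of a difference's change, 6.2 kcal/mol that of a reaction energy's shift; in eight pairs out of ten the change is 1.1 kcal/mol or less; ranking is possible at B3LYP-D3(BJ)/def2-SVP for 393 pairs: at B3LYP-D3(BJ)/def2-TZVP the ranking comes out the same in 382, opposite in none, too close to call in 11; this pair was itself counted for the class.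

For one more pair from the class, estimate the difference at B3LYP-D3(BJ)/def2-TZVP by the one at B3LYP-D3(BJ)/def2-SVP; eight times out of ten the two lie within 1.1 kcal/mol; the lower member stays the lower in 382 of 393 pairs that can be ranked; for a single reaction energy the median shift is 6.2 kcal/mol: at least twice a difference's 0.4 kcal/mol; whether either level is right in itself, these counts do not say.

Held against that rule, this pair's difference changes by 0.3 kcal/mol, within the rule's 1.1 kcal/mol; and the fluoro member keeps the lower reaction energy from B3LYP-D3(BJ)/def2-SVP to B3LYP-D3(BJ)/def2-TZVP.

How often such an estimate holds was counted on some computed cases of the class; for further cases it may hold less often.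

With the geometries unchanged, a better level, ωB97M-V/def2-TZVP, gives reaction energies of -47.9 kcal/mol for the fluoro member and -40.5 kcal/mol for the chloro member.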